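Start with the five-membered ring of `[H]/N=[c:7]1\o[cH:8][cH:1][n:4]1O`. C7 carries the exocyclic imine group and lies between N4 and the ring oxygen. N4 carries the hydroxy group. C8 is bonded to the ring oxygen, C1 lies between C8 and N4, and each of these two carbons bears one hydrogen. The reaction as drawn is `[H]/N=[c:7]1\o[cH:8][cH:1][n:4]1O>>[H]/N=[C:7]1\O[CH:8]1/[CH:1]=[N:4]/O`.

What has to change across the arrow? C7-C8 forms and N4-C7 breaks. N4-C1 rises to a double bond, and C8-C1 drops to a single bond. The five-membered ring is gone in the product: C7, C8 and the oxygen close a three-membered ring, the imine group stays on C7, and C1 and N4 make up a chain on C8 that ends in the hydroxy group.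

Where does the path cross between these two structures? The saddle point and the minima on both sides were optimised at B3LYP-D3(BJ)/def2-SVP in the gas phase, and at that saddle point the reacting atoms form a ring of four atoms. Every other level is a single point on those geometries. Two questions remain open: what does each of those levels do to the barrier of this step, and what barrier stands at each one? What follows is electronic energy at B3LYP-D3(BJ)/def2-SVP in the gas phase wherever nothing else is named, with each barrier counted from the minimum at the reactant end of the path.

What does the dispersion term contribute to the barrier? At B3LYP-D3(BJ)/def2-SVP, in electronic energy, the D3(BJ) dispersion term moves the barrier, counted from the minimum at the reactant end of the path, by 0.6 kcal/mol, which counts as about the same.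

What do the two levels with the triple-zeta basis set do? In electronic energy in the gas phase, the change from B3LYP-D3(BJ)/def2-SVP to M06-2X/def2-TZVP//B3LYP-D3(BJ)/def2-SVP raises the barrier, counted from the minimum at the reactant end of the path, by 2.1 kcal/mol. For the remaining level, in electronic energy in the gas phase, the change from B3LYP-D3(BJ)/def2-SVP to ωB97M-V/def2-TZVP//B3LYP-D3(BJ)/def2-SVP moves the barrier, counted from the minimum at the reactant end of the path, by 0.5 kcal/mol, which counts as about the same.

Now the barriers themselves, in that order of levels. The geometry's own level places the saddle point at a 75.9 kcal/mol barrier in electronic energy above the minimum at the reactant end of the path at B3LYP-D3(BJ)/def2-SVP in the gas phase. With the dispersion term left out, the calculation gives a 75.3 kcal/mol barrier in electronic energy above the minimum at the reactant end of the path at B3LYP/def2-SVP//B3LYP-D3(BJ)/def2-SVP in the gas phase. The next single point yields a 77.9 kcal/mol barrier in electronic energy above the minimum at the reactant end of the path at M06-2X/def2-TZVP//B3LYP-D3(BJ)/def2-SVP in the gas phase. The last one comes to a 76.3 kcal/mol barrier in electronic energy above the minimum at the reactant end of the path at ωB97M-V/def2-TZVP//B3LYP-D3(BJ)/def2-SVP in the gas phase.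

What separates the minimum with the five-membered ring from the minimum with the three-membered ring and its chain? The geometry's own level has a reaction energy in electronic energy between the minima at the two ends of the path at B3LYP-D3(BJ)/def2-SVP in the gas phase that comes to 26.8 kcal/mol. Leaving the dispersion term out brings a reaction energy in electronic energy between the minima at the two ends of the path at B3LYP/def2-SVP//B3LYP-D3(BJ)/def2-SVP in the gas phase that comes to 25.7 kcal/mol. The next single point has a reaction energy in electronic energy between the minima at the two ends of the path at M06-2X/def2-TZVP//B3LYP-D3(BJ)/def2-SVP in the gas phase that comes to 26.0 kcal/mol. The series closes with a reaction energy in electronic energy between the minima at the two ends of the path at ωB97M-V/def2-TZVP//B3LYP-D3(BJ)/def2-SVP in the gas phase that comes to 24.5 kcal/mol.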